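`O=[N+]([O-])/[CH:4]=[CH:7]/[CH:5]=[CH2:2].C/[N:3]=[CH:8]/C1OCCO1`

The question is what exchanging the 1,3-dioxolan-2-yl group on C8 for a cyclobutyl group does to the barrier and the transition state of this ring closure. The reaction as drawn for the 1,3-dioxolan-2-yl member is `O=[N+]([O-])/[CH:4]=[CH:7]/[CH:5]=[CH2:2].C/[N:3]=[CH:8]/C1OCCO1>>C[N:3]1[CH2:2][CH:5]=[CH:7][C@H:4]([N+](=O)[O-])[C@@H:8]1C1OCCO1`. The nitro group sits on C4, one end of the diene `[CH2:2]=[CH:5]/[CH:7]=[CH:4]/[N+](=O)[O-]`, and C2 at the other end is a bare methylene. The imine carries a methyl group on N3 and the varied group on C8. In `C/[N:3]=[CH:8]/C1OCCO1` that group is a five-membered ring whose carbon bonded to C8 bears two oxygens; in `C/[N:3]=[CH:8]/C1CCC1` it is a ring of four carbons. C4-C8 and C2-N3 form and close a ring of six atoms; C7-C5 rises to a double bond, and C4-C7, C5-C2 and C8-N3 each drop to a single bond. The change stands on an atom that gains a bond, and the diene is the same in both members.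

From the structures alone the forecaster reasoned that the nitro group would drain the diene and that charge should flow from the imine toward it. The cyclobutyl group was expected to enrich the imine mildly by induction. The two oxygens of the 1,3-dioxolan-2-yl group should drain the imine and make N3 a poorer donor. A weak contact between those oxygens and a diene hydrogen might offset part of that penalty. The forecaster concluded that the cyclobutyl imine would have the lower barrier by a definite gap.

Here the level is ωB97M-V/def2-TZVP//B3LYP-D3(BJ)/def2-SVP in the gas phase, energies are told in electronic energy and a barrier is measured from the separated molecules, save where something else is named. The blind forecast that the cyclobutyl member would have the lower barrier holds: the barrier in electronic energy above the separated molecules at ωB97M-V/def2-TZVP//B3LYP-D3(BJ)/def2-SVP in the gas phase for the cyclobutyl member, 20.1 kcal/mol, is lower than that for the 1,3-dioxolan-2-yl member, 21.7 kcal/mol. On the size of the gap, the blind forecast of 1.5 kcal/mol for the gap by which the cyclobutyl member would lie below the other, both barriers taken in electronic energy above the separated molecules at ωB97M-V/def2-TZVP//B3LYP-D3(BJ)/def2-SVP in the gas phase, came out 0.1 kcal/mol too small, which counts as a hit. Read from one member to the other, the barrier in electronic energy above the separated molecules at ωB97M-V/def2-TZVP//B3LYP-D3(BJ)/def2-SVP in the gas phase of the cyclobutyl member lies 1.6 kcal/mol below that of the 1,3-dioxolan-2-yl member.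

Next come the two transition states, in each of which the reacting atoms form an endo ring of six atoms. The group was changed on C8, and the bond to ask about next is C4-C8. C4-C8 at the transition state of the 1,3-dioxolan-2-yl member, 2.27 Å, is shorter than that bond at the transition state of the cyclobutyl member, 2.45 Å. Bond orders are Wiberg bond orders in the IAO basis, at B3LYP-D3(BJ)/def2-SVP. On that scale, the share of its change in bond order that C4-C8 has made at the transition state of the 1,3-dioxolan-2-yl member, 31%, is larger than that at the transition state of the cyclobutyl member, 22%. The other new bond, C2-N3, joins the imine nitrogen to the methylene end of the diene. C2-N3 at the transition state of the cyclobutyl member, 1.93 Å, is shorter than that bond at the transition state of the 1,3-dioxolan-2-yl member, 2.02 Å, and the share of its change in bond order that C2-N3 has made at the transition state of the 1,3-dioxolan-2-yl member, 44%, and that at the transition state of the cyclobutyl member, 49%, are about the same. Within the cyclobutyl member, at the transition state of the cyclobutyl member, C4-C8 is less advanced than C2-N3. The transition state is early in both members.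

At the end of the path, the reaction energy in electronic energy between the separate, relaxed molecules of the two sides at ωB97M-V/def2-TZVP//B3LYP-D3(BJ)/def2-SVP in the gas phase for the 1,3-dioxolan-2-yl member, -34.8 kcal/mol, and that for the cyclobutyl member, -34.4 kcal/mol, are about the same. For the barriers at the level of the geometries, the barrier in electronic energy above the separated molecules at B3LYP-D3(BJ)/def2-SVP in the gas phase for the 1,3-dioxolan-2-yl member, 13.2 kcal/mol, and that for the cyclobutyl member, 13.1 kcal/mol, are about the same.

Does the C4-C8 distance at the transition state go along with the barrier in this pair?

In this pair the lower barrier in electronic energy above the separated molecules at ωB97M-V/def2-TZVP//B3LYP-D3(BJ)/def2-SVP in the gas phase goes with the longer C4-C8 distance at the transition state.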